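`C[C:5]([CH3:4])=[C:6](C)[C:8](C1CC1)=[O:9]>>C[C:5](=[CH2:4])/[C:6](C)=[C:8](/C1CC1)[OH:9]`

`C[C:5]([CH3:4])=[C:6](C)[C:8](C(F)(F)F)=[O:9]>>C[C:5](=[CH2:4])/[C:6](C)=[C:8](/C(F)(F)F)[OH:9]`

The pair shown is made of two reactions of a single class: each time, from left to right as drawn, a [1,5] sigmatropic shift of hydrogen from a methyl group, cis to the carbonyl group, to the oxygen of an enone or enal, giving a dienol.

Both reactions share the same six named atoms, C4, C5, C6, C8, O9 and H4, and the same bond changes among them. The left-hand side of each is an enone: C8 is the carbonyl carbon with its oxygen O9, C6 and C5 are the two alkene carbons, and C4 is a methyl carbon on C5 that carries H4. The right-hand side of each is a dienol, with O9 as a hydroxyl oxygen and C4 as a terminal methylene carbon. H4-O9 forms, a bond that the left-hand side lacks, and H4-C4 breaks. C4-C5 rises to a double bond, and C6-C8 rises to a double bond. C5-C6 drops to a single bond, and C8-O9 drops to a single bond. The one group that is changed is the substituent on C8: a three-membered carbon ring in the cyclopropyl member, a carbon bearing three fluorine atoms in the trifluoromethyl member. On both sides of each reaction this group stands directly on C8, an atom whose bonds change, and it is next to C6 and O9.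

What is compared throughout is the electronic reaction energy in the gas phase; reactants and products keep the structures optimised at B3LYP-D3(BJ)/def2-SVP, at whichever level their energy is computed; reaction energies are ranked with their signs, the more negative being the lower, and not ranked at 1.0 kcal/mol or less apart; both reaction energies are defined alike: the difference between the reactant and the product, each at its lowest located minimum, with the left-hand side subtracted.

At M06-2X/def2-TZVP, 10.0 kcal/mol is computed as the reaction energy of the cyclopropyl member, 6.5 kcal/mol as that of the trifluoromethyl member; the trifluoromethyl member's reaction energy is the lower of the two, by 3.5 kcal/mol.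

At ωB97M-V/def2-TZVP the cyclopropyl member shows a reaction energy of 11.6 kcal/mol, the trifluoromethyl member one of 8.1 kcal/mol; the two differ by 3.5 kcal/mol, with the trifluoromethyl member the lower.

The difference, the trifluoromethyl member's reaction energy less the cyclopropyl member's, is itself a reaction energy: that of a formal exchange, the trifluoromethyl member's reaction run forwards and the cyclopropyl member's run backwards.

As the level changes, the cyclopropyl member's reaction energy shifts by +1.6 kcal/mol, the trifluoromethyl member's by +1.6 kcal/mol: the difference stays at -3.5 kcal/mol, the same to the tenth.

Within the class (148 counted pairs from 120 reactions), signs aside, the median is 1.8 kcal/mol for a reaction energy's shift and 0.2 kcal/mol for a difference's change, and 0.4 kcal/mol bounds the change in eight pairs out of ten; of 87 pairs with a lower member at M06-2X/def2-TZVP, that member is still the lower at ωB97M-V/def2-TZVP in 75, the other one in none, and the call is too close in 12; the pairs counted for the class include this pair.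

In the case of one more pair from this class, the difference at M06-2X/def2-TZVP serves as the estimate at ωB97M-V/def2-TZVP, to within 0.4 kcal/mol eight times out of ten; of the 87 ranked pairs the ranking survives in 75; for a single reaction energy the median shift is 1.8 kcal/mol: at least twice a difference's 0.2 kcal/mol; the accuracy of either level is not what these counts test.

In this pair the difference is the same to the tenth at both settings, within the rule's 0.4 kcal/mol; the ranking is the same both times: the trifluoromethyl member lies lower at M06-2X/def2-TZVP and at ωB97M-V/def2-TZVP.

How often such an estimate holds was counted on some computed cases of the class; for further cases it may hold less often.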